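The forecaster thought first of a reactive dipole meeting an alkene with two groups on one carbon. The step in question is `[CH2:1]=[O+:9][O-:3].COC(=O)[C:2](NC(C)=O)=[CH2:7]>>COC(=O)[C@:2]1(NC(C)=O)[CH2:1][O:9][O:3][CH2:7]1`. The step drawn here, read from left to right, is a 1,3-dipolar cycloaddition of a carbonyl oxide to an alkene. Partner A is `[CH2:1]=[O+:9][O-:3]`, which bears C1, O3 and O9, and partner B is `[CH2:7]=[C:2](NC(C)=O)C(=O)OC`, which bears C2 and C7.

C1 is the carbon of partner A, joined to O9, and O9 is joined to the end oxygen O3. As drawn, O9 carries the plus charge and O3 the minus charge. In partner B, C2 carries the acetamide nitrogen and the methyl ester group, and it is doubly bonded to the methylene carbon C7. Reading across the arrow, C1-C2 forms and O3-C7 forms. C1-O9 drops to a single bond, and C2-C7 drops to a single bond. O9 and O3 stay joined to each other, and the formal charges are gone from the product. That product holds a five-membered ring of three carbons and two neighbouring oxygens. C2 ends up bonded to four atoms other than hydrogen: C1, C7, the nitrogen and the ester carbon.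

The forecaster reasoned that the reactive dipole should keep the barrier low. It also reasoned that C2 should add somewhat to the climb, because that carbon would have to rehybridize and give up conjugation to both of its groups. The forecaster concluded that these two points would together give one figure for the barrier. Forming C1-C2 was thought to cost more conjugation and to meet more resistance at the substituted carbon. O3-C7 at the open methylene end should form with less trouble, so the forecaster expected O3-C7 to be the shorter of the two at the transition state. A reactive dipole should also favour an early structure, so the forecaster expected an early transition state.

The saddle point studied here is the exo one, with the ester carbonyl group s-cis to the reacting C2-C7 double bond. Its geometry comes first, and the optimised structure has C1-C2 measuring 2.53 Å at the transition state. The forecast of 2.40 Å for C1-C2 came out 0.13 Å too short, which counts as a hit. The second new contact in the computed structure is O3-C7 measuring 2.14 Å. The forecast of 2.10 Å for O3-C7 came out 0.04 Å too short, which counts as a hit. The finished ring has C1-C2 measuring 1.55 Å at the product end of the path and O3-C7 measuring 1.41 Å.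

How far have the bonds come? Charges are IAO charges and bond orders are Wiberg bond orders in the IAO basis, at B3LYP-D3(BJ)/def2-SVP. The two new contacts carry a bond order of 0.18 for C1-C2 at the transition state and a bond order of 0.30 for O3-C7. The old bonds of the two partners stand at a bond order of 1.45 for C1-O9 and a bond order of 1.55 for C2-C7. C1-C2 stands at 15% of its change in bond order, and O3-C7 stands at 24% of its change in bond order. The two forming bonds have made 19% of their change in bond order on average. The blind forecast that the transition state would be early holds: the saddle point is early. The path runs in one stage, with a synchronicity of 0.78 at the transition state.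

Now for the charge. Between the partners, partner A has given up 0.03 e of charge at the transition state, and partner B has taken up 0.03 e of charge at the transition state. Atom by atom, O3 carries -0.43 e on O3 at the reactant end of the path and then -0.37 e on O3 at the transition state. C7 carries -0.23 e on C7 at the reactant end of the path and then -0.19 e on C7 at the transition state.

Next come the frontier orbitals of the separate partners. Partner A brings the HOMO of partner A at -6.7 eV at B3LYP-D3(BJ)/def2-SVP and the LUMO of partner A at -2.6 eV at B3LYP-D3(BJ)/def2-SVP. Partner B brings the HOMO of partner B at -6.8 eV at B3LYP-D3(BJ)/def2-SVP and the LUMO of partner B at -1.1 eV at B3LYP-D3(BJ)/def2-SVP. The gap from the HOMO of partner A to the LUMO of partner B at B3LYP-D3(BJ)/def2-SVP, 5.6 eV, is larger than the gap from the HOMO of partner B to the LUMO of partner A at B3LYP-D3(BJ)/def2-SVP, 4.2 eV.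

The energies close the account. What follows is free energy (harmonic, 1 atm) at ωB97M-V/def2-TZVP on geometries from B3LYP-D3(BJ)/def2-SVP in the gas phase wherever nothing else is named, with each barrier counted from the complex of the two partners. Setting the partners into their saddle-point shapes has a price. The electronic distortion energy of partner A at B3LYP-D3(BJ)/def2-SVP in the gas phase, 2.6 kcal/mol, is smaller than that of partner B, 11.1 kcal/mol. Against that cost stands an electronic interaction energy of -19.6 kcal/mol between the two distorted partners at the transition state at B3LYP-D3(BJ)/def2-SVP in the gas phase. Over the whole step the calculation has a reaction energy of -52.2 kcal/mol in free energy (harmonic, 1 atm) between the minima at the two ends of the path at ωB97M-V/def2-TZVP//B3LYP-D3(BJ)/def2-SVP in the gas phase. The climb to the saddle point comes out as a barrier of 4.8 kcal/mol in free energy (harmonic, 1 atm) above the complex of the two partners at ωB97M-V/def2-TZVP//B3LYP-D3(BJ)/def2-SVP in the gas phase. The blind forecast of 12.0 kcal/mol for the barrier in free energy (harmonic, 1 atm) above the complex of the two partners at ωB97M-V/def2-TZVP//B3LYP-D3(BJ)/def2-SVP in the gas phase came out 7.2 kcal/mol too high.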